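`[CH3:4][OH:1].CC(=O)OC[C:7](C(F)F)=[O:6]>>[CH2:4]=[O:1].CC(=O)OC[C@@H:7](C(F)F)[OH:6]`

`[CH3:4][OH:1].FC(F)[C:7](C1CCCC1)=[O:6]>>[CH2:4]=[O:1].FC(F)[C@@H:7](C1CCCC1)[OH:6]`

The two reactions drawn here belong to one class: read from left to right, each is an uncatalysed transfer of two hydrogens from an alcohol to a carbonyl group.

Same in both: the alcohol is methanol, with H4 on C4 and H1 on O1, and the other partner is a ketone, its carbonyl carbon C7 double-bonded to O6 and carrying a difluoromethyl group. Bond changes as drawn: H4-C7 and H1-O6 form, H4-C4 and O1-H1 break. C4-O1 rises to a double bond and C7-O6 drops to a single bond. One product is formaldehyde, made of C4 and O1. The other is a secondary alcohol, with the former H4 on C7 and the former H1 on O6, and the drawing gives C7 a defined configuration.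

Only one group differs, and it sits directly on C7, an atom that gains a bond. In the acetoxymethyl member, a methylene carbon is bound to C7 and carries the oxygen of an acetate ester, which puts the ester carbonyl further off from the reacting atoms. In the cyclopentyl member, a saturated five-membered carbon ring is attached to C7 through one ring carbon. No bond inside either group forms or breaks, so each group reappears unchanged in its alcohol product.

A barrier means, for both members, the height above the separated molecules; no structure is optimised anew in the solvent model: the geometries are the gas-phase ones; the kind of energy and the level stay the same throughout: electronic energy, at B3LYP-D3(BJ)/def2-SVP; gaps of 1.0 kcal/mol or less are left uncalled.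

In the gas phase the calculation gives 17.3 kcal/mol for the acetoxymethyl member and 20.1 kcal/mol for the cyclopentyl member, a gap of 2.8 kcal/mol with the acetoxymethyl member as the lower.

For the acetoxymethyl member the barrier in a conductor-like polarizable continuum model of toluene is 19.2 kcal/mol, for the cyclopentyl member it is 21.1 kcal/mol, a gap of 1.9 kcal/mol with the acetoxymethyl member as the lower.

From the gas phase to the conductor-like model of toluene the acetoxymethyl member's barrier moves by +1.9 kcal/mol and the cyclopentyl member's by +1.0 kcal/mol; the gap, the cyclopentyl member's barrier less the acetoxymethyl member's, goes from +2.8 kcal/mol to +1.9 kcal/mol: a move of 0.9 kcal/mol.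

Over 250 counted pairs, made of 226 reactions of this class, by size, the median move is 1.4 kcal/mol for a barrier and 0.2 kcal/mol for a gap, and eight gaps of ten move by 0.5 kcal/mol or less; counted over the 136 pairs whose gap is called in the gas phase: the same order in the conductor-like model of toluene in 121, the other order in none, too close to call in 15; this pair is among those counted.

Should a further pair of this class come up, the gap in the gas phase carries over to the conductor-like model of toluene as it is, within 0.5 kcal/mol in eight cases of ten; against a gap's 0.2 kcal/mol, a barrier's own median move is 1.4 kcal/mol: twice as much or more; how true the continuum model is lies outside these numbers.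

This pair's gap moves by 0.9 kcal/mol, beyond the allowance of 0.5 kcal/mol; the acetoxymethyl member has the lower barrier in the gas phase and in the conductor-like model of toluene alike: the order holds.

How often such an estimate holds was counted on some computed cases of the class; for further cases it may hold less often.

Outside that comparison, on the same geometries, the more reliable ωB97M-V/def2-TZVP gives gas-phase barriers of 27.9 kcal/mol for the acetoxymethyl member and 29.8 kcal/mol for the cyclopentyl member.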